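How much energy does the following step demand, and what do its two changing bonds look like at the transition state? The step in question is `c1[nH]c2c(F)cc(C([C@]3(COCC)CC[N:6](CCC[CH2:2][Br:4])C3)=O)cc2c1>>C1[CH2:2][N+:6]2(CC[C@@](C(c3cc4c([nH]cc4)c(c3)F)=O)(C2)COCC)CC1.[Br-:4]`.

The change drawn is a displacement of bromide by an amine of the same chain, which closes a ring.

The reactant holds one five-membered saturated ring; the product holds two five-membered rings that share a single atom. In the reactant, N6 is a neutral tertiary amine nitrogen that belongs to the ring and bears two ring carbons and the butyl chain. C2 is the methylene carbon at the tip of that chain, and it carries Br4. N6-C2 forms and C2-Br4 breaks, and no other bond changes. In the product N6 bears a formal positive charge and Br4 is a bromide ion. A single methylene carbon separates N6 from the ring carbon that bears the ethoxymethyl group and the ketone, whose other side is a fluorinated indole.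

The drawing leaves two matters open. How long are the forming and breaking bonds at the transition state, and what are their bond orders? What energy does the step demand, and where does it finish?

For comparison, the optimised minima have C2-Br4 at 1.96 Å at the start of the path, and N6-C2 measuring 1.51 Å at the path's end. The computed saddle point geometry has N6-C2 of length 2.02 Å and C2-Br4 at 2.49 Å at the saddle. On the bonding itself, GFN2-xTB yielded the Wiberg bond orders. The calculation assigns a bond order of 0.34 for N6-C2 in the transition structure and a bond order of 0.54 for C2-Br4.

Now the energy. OrbMol v2 (a neural network potential) supplied both energies and geometries. Throughout, the zero is the starting minimum, in gas-phase electronic energy, except where stated. This ring closure demands a 22.6 kcal/mol barrier. For the step as drawn, the calculation yields a reaction energy that comes to -7.4 kcal/mol from the first minimum to the last, where the products remain together as an ion pair. The barrier belongs to one initial conformer. The potential aims to copy ωB97M-V/def2-TZVPD.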